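`O=C(c1ccc(cc1)C#Cc1ccccc1)[NH:4][C:7]1([C:3](NO)=O)[CH2:8][CH2:2][O:5][CH2:1][CH2:6]1`

The molecule has a pair of benzene rings joined through an alkyne, and a tetrahydropyran ring joined to that arm through an amide. The first benzene ring carries the alkyne para to the amide carbonyl, and the alkyne leads on to the second benzene ring. The amide nitrogen N4 is bonded to C7 of the tetrahydropyran ring. C7 also carries C3, the carbonyl carbon of a hydroxamic acid, and it stands opposite O5 in the ring. Start and end share this drawing, and every bond stays in place: `O=C(c1ccc(cc1)C#Cc1ccccc1)[NH:4][C:7]1([C:3](NO)=O)[CH2:8][CH2:2][O:5][CH2:1][CH2:6]1`. What happens here is a tetrahydropyran ring moving out of its chair. The moving atoms are the ring members C6, C1, O5, C2, C8 and C7, taken in order around the ring, with C6 and C8 flanking C7 and with C1 and C2 flanking O5. The benzene rings and the alkyne lie outside this set. The chair is the one in which N4 on C7 is axial and C3 on C7 is equatorial. The path starts from this chair, which need not be the lower one. The ring starts as a chair and finishes as a twist-boat. The source of energies and geometries is a neural network potential named OrbMol v2.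

The forecaster began with the parent saturated ring and reasoned that leaving a chair required eclipsing several ring bonds at a half-chair-like crest, with the twist-boat lying well above the chair. O5 was taken to ease the torsions around it, because carbon–oxygen bonds are shorter and the oxygen carries no hydrogens, which let it sit in the flexing region with little penalty. C7 was seen as the awkward point, since eclipsing there involved bulky groups instead of hydrogens, so the forecaster placed the flattening near O5, C1 and C2 and kept the barrier near the parent value, perhaps slightly above it. Axial N4 was judged to have only mild contacts with the axial hydrogens on C1 and C2, and the twist-boat was thought to relieve them, which helped the end state slightly. The carbonyl on C3 and the hydrogen on N4 were expected to keep their local hydrogen-bonding arrangement in either form, with the hydroxamic group free to reorient and the distant arylalkyne arm left as a spectator. The forecaster therefore settled on a barrier near the parent value and a twist-boat slightly below the parent's energy.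

Gas-phase electronic energy is meant, measured from the starting form. The path crosses a 9.4 kcal/mol barrier. The path was traced from one initial conformer. For the barrier the guess came to 10.5 kcal/mol, 1.1 kcal/mol too high. Counted from the start, the final form is 3.6 kcal/mol higher. For the end minus the start the forecast stood at 5.0 kcal/mol, 1.4 kcal/mol too high. The twist-boat sits behind a return barrier of 5.8 kcal/mol. The potential was built to copy ωB97M-V/def2-TZVPD. The ring's puckering amplitude is 0.56 Å in the chair, 0.59 Å at the transition state and 0.78 Å in the twist-boat. The other chair lies beyond this step and was left out.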